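`C[Se@@:4](=[O:8])[C:9]1([CH3:2])CCCC1`

Notes to self: read the drawing first. Selenium Se4 carries a methyl group, the oxygen O8 and the ring carbon C9. The ring in the reactant is a cyclopentane. C9 also bears the methyl carbon C2, and H2 is one of the hydrogens on C2.

The reaction as drawn: `C[Se@@:4](=[O:8])[C:9]1([CH3:2])CCCC1>>C[Se:4][OH:8].C1CC[C:9](=[CH2:2])C1`

So H2-O8 forms, while H2-C2 and C9-Se4 break. C2-C9 rises to a double bond, and Se4-O8 drops to a single bond.

The step drawn here, read from left to right, is a selenoxide syn elimination.

The forecaster reasoned that the selenium-carbon bond was weak. It reasoned that the polarised selenium-oxygen bond would make the oxygen basic enough to pull off the hydrogen. It mistook the methyl hydrogens for the least acidic kind, though primary alkyl hydrogens are generally more acidic than secondary ones. Alkyl groups beyond the two ring carbons on C9 would give the forming double bond no extra help. Freely rotating methyl hydrogens should reach the syn arrangement with ease. The forecaster guessed a figure for the barrier from these points.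

The forecaster reasoned that the step would trade a selenium-carbon bond and a carbon-hydrogen bond for a carbon-carbon pi bond and an oxygen-hydrogen bond. It expected the strong new oxygen-hydrogen bond and the weak lost selenium-carbon bond to leave the reaction downhill in electronic energy.

Unless something else is named, an energy here is an electronic energy at ωB97M-V/def2-TZVP on geometries from B3LYP-D3(BJ)/def2-SVP in the gas phase, and a barrier is counted from the reactant at its lowest located minimum. The calculation gives a barrier of 25.5 kcal/mol in electronic energy above the reactant at its lowest located minimum at ωB97M-V/def2-TZVP//B3LYP-D3(BJ)/def2-SVP in the gas phase. The blind forecast of 22.0 kcal/mol for the barrier in electronic energy above the reactant at its lowest located minimum at ωB97M-V/def2-TZVP//B3LYP-D3(BJ)/def2-SVP in the gas phase came out 3.5 kcal/mol too low.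

Now the kinds of energy, one at a time. Zero-point energy is the energy of vibration that a molecule keeps even in its lowest vibrational state. With that term included, the saddle point has a barrier of 22.0 kcal/mol in electronic energy with zero-point energy above the reactant at its lowest located minimum at ωB97M-V/def2-TZVP//B3LYP-D3(BJ)/def2-SVP in the gas phase. Enthalpy comes next, with a barrier of 21.7 kcal/mol in enthalpy above the reactant at its lowest located minimum at ωB97M-V/def2-TZVP//B3LYP-D3(BJ)/def2-SVP in the gas phase. Moving to free energy, the saddle point has a barrier of 22.6 kcal/mol in free energy (harmonic, 1 atm) above the reactant at its lowest located minimum at ωB97M-V/def2-TZVP//B3LYP-D3(BJ)/def2-SVP in the gas phase. Low modes are next, with a barrier of 22.3 kcal/mol in free energy (low modes after Grimme, 1 atm) above the reactant at its lowest located minimum at ωB97M-V/def2-TZVP//B3LYP-D3(BJ)/def2-SVP in the gas phase. A change of standard state then gives a barrier of 22.6 kcal/mol in free energy (harmonic, 1 M) above the reactant at its lowest located minimum at ωB97M-V/def2-TZVP//B3LYP-D3(BJ)/def2-SVP in the gas phase, and the same change on the low-mode figure gives a barrier of 22.3 kcal/mol in free energy (low modes after Grimme, 1 M) above the reactant at its lowest located minimum at ωB97M-V/def2-TZVP//B3LYP-D3(BJ)/def2-SVP in the gas phase. Counted as shifts, going from electronic energy to enthalpy at B3LYP-D3(BJ)/def2-SVP in the gas phase lowers the barrier, counted from the reactant at its lowest located minimum, by 3.8 kcal/mol, and going from electronic energy to free energy (harmonic, 1 atm) at B3LYP-D3(BJ)/def2-SVP in the gas phase lowers the barrier, counted from the reactant at its lowest located minimum, by 2.9 kcal/mol.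

Next, the same geometries under other functionals: the barrier in electronic energy above the reactant at its lowest located minimum in the gas phase, always with the saddle point and the minima on both sides as optimised at B3LYP-D3(BJ)/def2-SVP, comes to 17.1 kcal/mol at B3LYP-D3(BJ)/def2-SVP, 24.0 kcal/mol at M06-2X/6-31G(d), 21.8 kcal/mol at PBE0-D3(BJ)/def2-TZVP and 25.5 kcal/mol at ωB97M-V/def2-TZVP. Against the level that made the geometries, in electronic energy in the gas phase, the change from B3LYP-D3(BJ)/def2-SVP to M06-2X/6-31G(d)//B3LYP-D3(BJ)/def2-SVP raises the barrier, counted from the reactant at its lowest located minimum, by 6.9 kcal/mol. For the remaining pair, in electronic energy in the gas phase, the change from B3LYP-D3(BJ)/def2-SVP to PBE0-D3(BJ)/def2-TZVP//B3LYP-D3(BJ)/def2-SVP raises the barrier, counted from the reactant at its lowest located minimum, by 4.7 kcal/mol.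

Continuum models come last. Going from the gas phase to a conductor-like polarizable continuum model of acetonitrile at B3LYP-D3(BJ)/def2-SVP, in electronic energy, raises the barrier, counted from the reactant at its lowest located minimum, by 2.2 kcal/mol, and going from the gas phase to the SMD (solvation model based on density) continuum model of acetonitrile at B3LYP-D3(BJ)/def2-SVP, in electronic energy, raises the barrier, counted from the reactant at its lowest located minimum, by 1.7 kcal/mol. For the second solvent, going from the gas phase to a conductor-like polarizable continuum model of toluene at B3LYP-D3(BJ)/def2-SVP, in electronic energy, raises the barrier, counted from the reactant at its lowest located minimum, by 1.1 kcal/mol, and going from the gas phase to the SMD (solvation model based on density) continuum model of toluene at B3LYP-D3(BJ)/def2-SVP, in electronic energy, moves the barrier, counted from the reactant at its lowest located minimum, by 0.7 kcal/mol, which counts as about the same.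

Last, where the step leads. The path ends with a reaction energy of -4.0 kcal/mol in electronic energy between the minima at the two ends of the path at ωB97M-V/def2-TZVP//B3LYP-D3(BJ)/def2-SVP in the gas phase. The geometry level has a reaction energy of -6.9 kcal/mol in electronic energy between the minima at the two ends of the path at B3LYP-D3(BJ)/def2-SVP in the gas phase. Full separation gives a reaction energy of 3.0 kcal/mol in electronic energy between the separate, relaxed molecules of the two sides at ωB97M-V/def2-TZVP//B3LYP-D3(BJ)/def2-SVP in the gas phase. The blind forecast of -6.0 kcal/mol for the reaction energy in electronic energy between the separate, relaxed molecules of the two sides at ωB97M-V/def2-TZVP//B3LYP-D3(BJ)/def2-SVP in the gas phase came out 9.0 kcal/mol too low.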